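Start with what sits on the reacting atoms. In `Cl[C:2]#[N+:9][N-:5]c1ccccc1` the terminal carbon C2 carries a chlorine, N9 in the middle has the positive formal charge, and N5 has the negative one and bears the phenyl ring. In `C[C:4]#[C:3]C(F)(F)F` the triple bond runs between C3, which carries the trifluoromethyl group, and C4, which carries the methyl group. C2-C3 forms and N5-C4 forms in the same step. The product `C[c:4]1[n:5](-c2ccccc2)[n:9][c:2](Cl)[c:3]1C(F)(F)F` holds a ring of five atoms as drawn: N5, N9, C2, C3 and C4.

Now the blind estimate made from the structures alone. The forecaster reasoned that the trifluoromethyl group pulls density out of the triple bond, and it reasoned that this makes the alkyne a readier partner for the dipole. The forecaster thought that the chlorine and the phenyl ring dampen the dipole's reactivity somewhat. Such a high-energy dipole was expected to need no great climb, counted from the complex. For the reaction energy the forecaster argued that a triple bond and a cumulated dipole are traded for two single bonds and an aromatic five-membered ring, so the step should end a long way below its start.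

Convention for these notes: the level is ωB97M-V/def2-TZVP//B3LYP-D3(BJ)/def2-SVP in the gas phase and the energies are given in electronic energy, unless something else is named; a barrier is counted from the complex of the two partners. The saddle point then stands for an 8.3 kcal/mol barrier in electronic energy above the complex of the two partners at ωB97M-V/def2-TZVP//B3LYP-D3(BJ)/def2-SVP in the gas phase. On that height, the blind forecast of 11.0 kcal/mol for the barrier in electronic energy above the complex of the two partners at ωB97M-V/def2-TZVP//B3LYP-D3(BJ)/def2-SVP in the gas phase was 2.7 kcal/mol too high. The other end of the path comes with a -113.0 kcal/mol reaction energy in electronic energy between the minima at the two ends of the path at ωB97M-V/def2-TZVP//B3LYP-D3(BJ)/def2-SVP in the gas phase. The blind forecast of -80.0 kcal/mol for the reaction energy in electronic energy between the minima at the two ends of the path at ωB97M-V/def2-TZVP//B3LYP-D3(BJ)/def2-SVP in the gas phase was 33.0 kcal/mol too high.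

Next, the kind of energy. Zero-point energy is the vibrational energy that a molecule keeps even in its lowest vibrational state. With it included I get an 8.4 kcal/mol barrier in electronic energy with zero-point energy above the complex of the two partners at ωB97M-V/def2-TZVP//B3LYP-D3(BJ)/def2-SVP in the gas phase. The thermal terms lead to a 7.4 kcal/mol barrier in enthalpy above the complex of the two partners at ωB97M-V/def2-TZVP//B3LYP-D3(BJ)/def2-SVP in the gas phase. After that comes a 10.7 kcal/mol barrier in free energy (harmonic, 1 atm) above the complex of the two partners at ωB97M-V/def2-TZVP//B3LYP-D3(BJ)/def2-SVP in the gas phase. Treating the low modes differently gives a 9.6 kcal/mol barrier in free energy (low modes after Grimme, 1 atm) above the complex of the two partners at ωB97M-V/def2-TZVP//B3LYP-D3(BJ)/def2-SVP in the gas phase. With the other standard state the harmonic value is a 10.7 kcal/mol barrier in free energy (harmonic, 1 M) above the complex of the two partners at ωB97M-V/def2-TZVP//B3LYP-D3(BJ)/def2-SVP in the gas phase.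

Then the level of theory: on the geometries optimised at B3LYP-D3(BJ)/def2-SVP, the saddle point's and those of the minima on both sides, the barrier in electronic energy above the complex of the two partners in the gas phase comes to 7.1 kcal/mol at B3LYP-D3(BJ)/def2-SVP, 6.3 kcal/mol at PBE0-D3(BJ)/def2-SVP, 9.3 kcal/mol at ωB97X-D/6-311+G(d,p), 9.5 kcal/mol at ωB97X-D/def2-SVP and 8.3 kcal/mol at ωB97M-V/def2-TZVP. Against the geometry's own level, going from B3LYP-D3(BJ)/def2-SVP to PBE0-D3(BJ)/def2-SVP//B3LYP-D3(BJ)/def2-SVP, in electronic energy in the gas phase, moves the barrier, counted from the complex of the two partners, by 0.8 kcal/mol, which counts as about the same. For one range-separated choice, going from B3LYP-D3(BJ)/def2-SVP to ωB97X-D/def2-SVP//B3LYP-D3(BJ)/def2-SVP, in electronic energy in the gas phase, raises the barrier, counted from the complex of the two partners, by 2.4 kcal/mol. For the same functional in the other basis, going from B3LYP-D3(BJ)/def2-SVP to ωB97X-D/6-311+G(d,p)//B3LYP-D3(BJ)/def2-SVP, in electronic energy in the gas phase, raises the barrier, counted from the complex of the two partners, by 2.2 kcal/mol.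

Solvent models come at the end. For acetonitrile, going from the gas phase to the SMD (solvation model based on density) continuum model of acetonitrile at B3LYP-D3(BJ)/def2-SVP, in electronic energy, moves the barrier, counted from the complex of the two partners, by 0.1 kcal/mol, which counts as about the same. For toluene, going from the gas phase to the SMD (solvation model based on density) continuum model of toluene at B3LYP-D3(BJ)/def2-SVP, in electronic energy, moves the barrier, counted from the complex of the two partners, by 0.4 kcal/mol, which counts as about the same.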